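Which bonds change in the step `COc1cccc([N+:7]([BH3-:6])=[C:4](C)C)c1>>COc1cccc([N:7]([BH2:6])[CH:4](C)C)c1`, and how large is the gap between its barriers from two kinds of calculation?

H6-C4 has to be made and B6-H6 has to be broken. As drawn, from left to right, this step is a hydride shift from boron to carbon in the Lewis adduct of a borane and an imine. The step starts from the Lewis adduct of the borane and the imine, and the B-N bond stays; the saddle point and the path are computed here for that adduct alone, in the gas phase.

In the reactant, B6 carries three hydrogens, H6 among them, and a bond to N7, and it bears the formal negative charge. N7 bears the formal positive charge; besides B6, it is bonded to an aryl ring and, by a double bond, to C4. That ring carries a methoxy group meta to N7. C4 is the imine carbon: beyond N7 it bears two methyl groups and no hydrogen. B6 and C4 are both bonded to N7 and have no bond to each other.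

In the product, C4 bears the former H6 beside its two methyl groups, which makes an isopropyl group on N7. C4-N7 drops to a single bond. N7 and B6 are formally neutral, and B6 bears two hydrogens.

Electronic energies in the gas phase, barriers from the reactant at its lowest located minimum; both levels on geometries from B3LYP-D3(BJ)/def2-SVP. -0.2 kcal/mol: by so much this step's barrier moves from B3LYP/def2-SVP, 25.9 kcal/mol, to B3LYP-D3(BJ)/def2-SVP, 25.7 kcal/mol. Of its class 108 steps are computed alike: for them that move has a median of 0.0 kcal/mol, and eight of ten lie between -0.5 kcal/mol and +0.6 kcal/mol: this step lies inside that span. The class's median move is small, 0.0 kcal/mol, so it is the allowance that counts; for a next step computed alike, put the B3LYP-D3(BJ)/def2-SVP barrier at the B3LYP/def2-SVP barrier plus the class's median, allowance 0.6 kcal/mol: in the class itself that held for eight of ten or more of the steps. With nothing added this step's barriers at B3LYP/def2-SVP and at B3LYP-D3(BJ)/def2-SVP lie 0.2 kcal/mol apart; counting the median in, the sum is 25.9 kcal/mol, the distance 0.2 kcal/mol: within the allowance. This step is one of the 108 steps counted.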